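How high is the barrier of this step, and which different numbers can be quoted for its one saddle point?

In `CC(=O)[CH:5]=[N+:3]=[N-:7].COC(OC)/[CH:4]=[CH:9]/C>>COC(OC)[C@H:4]1[N:7]=[N:3][C@H:5](C(C)=O)[C@@H:9]1C`, C5 carries a hydrogen and a carbonyl group and is bonded to N3, which is bonded to the terminal N7. In the other partner, C4 and C9 are joined by the double bond; C4 carries a carbon with two methoxy groups, and C9 carries a methyl group. The step drawn here, read from left to right, is a 1,3-dipolar cycloaddition of a diazo compound to an alkene.

Two bonds form, C5-C9 and N7-C4, and both C5-N3 and C9-C4 drop to a single bond. The drawn product has a ring of five atoms: C4, N7, N3, C5 and C9.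

How high does the saddle point stand above the two molecules? What becomes of that figure with another kind of energy, another level or a solvent?

Throughout, energies are given in electronic energy at ωB97M-V/def2-TZVP//B3LYP-D3(BJ)/def2-SVP in the gas phase and a barrier is counted from the separated molecules, unless something else is named. For this saddle point, the calculation gives a barrier of 18.1 kcal/mol in electronic energy above the separated molecules at ωB97M-V/def2-TZVP//B3LYP-D3(BJ)/def2-SVP in the gas phase.

The kind of energy comes first. The zero-point correction gives a barrier of 19.5 kcal/mol in electronic energy with zero-point energy above the separated molecules at ωB97M-V/def2-TZVP//B3LYP-D3(BJ)/def2-SVP in the gas phase. The next kind brings a barrier of 18.9 kcal/mol in enthalpy above the separated molecules at ωB97M-V/def2-TZVP//B3LYP-D3(BJ)/def2-SVP in the gas phase.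

The free energy of activation is the difference in free energy between the saddle point and the separated reactants, at a chosen temperature and standard state. Its harmonic form gives a barrier of 32.8 kcal/mol in free energy (harmonic, 1 atm) above the separated molecules at ωB97M-V/def2-TZVP//B3LYP-D3(BJ)/def2-SVP in the gas phase. The treatment of low modes brings a barrier of 33.7 kcal/mol in free energy (low modes after Grimme, 1 atm) above the separated molecules at ωB97M-V/def2-TZVP//B3LYP-D3(BJ)/def2-SVP in the gas phase. A change of standard state gives a barrier of 30.9 kcal/mol in free energy (harmonic, 1 M) above the separated molecules at ωB97M-V/def2-TZVP//B3LYP-D3(BJ)/def2-SVP in the gas phase. Both changes at once give a barrier of 31.8 kcal/mol in free energy (low modes after Grimme, 1 M) above the separated molecules at ωB97M-V/def2-TZVP//B3LYP-D3(BJ)/def2-SVP in the gas phase.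

The level of theory is the second variable. Side by side, the barrier in electronic energy above the separated molecules in the gas phase, always with the saddle point and the minima on both sides as optimised at B3LYP-D3(BJ)/def2-SVP, comes to 13.9 kcal/mol at B3LYP-D3(BJ)/def2-SVP, 17.5 kcal/mol at B3LYP-D3(BJ)/def2-TZVP, 15.4 kcal/mol at M06-2X/6-31G(d), 20.6 kcal/mol at ωB97X-D/def2-TZVP and 18.1 kcal/mol at ωB97M-V/def2-TZVP. Three shifts are counted against the level of the geometry. The first is this: in electronic energy in the gas phase, the change from B3LYP-D3(BJ)/def2-SVP to B3LYP-D3(BJ)/def2-TZVP//B3LYP-D3(BJ)/def2-SVP raises the barrier, counted from the separated molecules, by 3.6 kcal/mol. Next, in electronic energy in the gas phase, the change from B3LYP-D3(BJ)/def2-SVP to M06-2X/6-31G(d)//B3LYP-D3(BJ)/def2-SVP raises the barrier, counted from the separated molecules, by 1.5 kcal/mol. Then, in electronic energy in the gas phase, the change from B3LYP-D3(BJ)/def2-SVP to ωB97X-D/def2-TZVP//B3LYP-D3(BJ)/def2-SVP raises the barrier, counted from the separated molecules, by 6.7 kcal/mol.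

Solvent enters through four continuum treatments. In the first, at B3LYP-D3(BJ)/def2-SVP, in electronic energy, a conductor-like polarizable continuum model of acetonitrile in place of the gas phase raises the barrier, counted from the separated molecules, by 2.2 kcal/mol. In the second, at B3LYP-D3(BJ)/def2-SVP, in electronic energy, the SMD (solvation model based on density) continuum model of acetonitrile in place of the gas phase raises the barrier, counted from the separated molecules, by 1.7 kcal/mol. In the third, at B3LYP-D3(BJ)/def2-SVP, in electronic energy, a conductor-like polarizable continuum model of toluene in place of the gas phase raises the barrier, counted from the separated molecules, by 1.2 kcal/mol. In the fourth, at B3LYP-D3(BJ)/def2-SVP, in electronic energy, the SMD (solvation model based on density) continuum model of toluene in place of the gas phase raises the barrier, counted from the separated molecules, by 1.2 kcal/mol.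

The step leads to the ring `COC(OC)[C@H]1N=N[C@H](C(C)=O)[C@@H]1C`. The path has a -17.5 kcal/mol reaction energy in electronic energy between the minima at the two ends of the path at B3LYP-D3(BJ)/def2-SVP in the gas phase. It also has a -25.9 kcal/mol reaction energy in electronic energy between the minima at the two ends of the path at ωB97M-V/def2-TZVP//B3LYP-D3(BJ)/def2-SVP in the gas phase.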